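Which groups sit at the atoms of this step? In `C[C:3]1(C)[CH:8]=[CH:9][C:4](c2cccc(C#N)c2)=[CH:2][S:7]1>>C[C:3](C)=[CH:8]/[CH:9]=[C:4](/c1cccc(C#N)c1)[CH:2]=[S:7]`, C3 carries two methyl groups and has no hydrogen. C4 carries a phenyl ring with a cyano group at the meta position. C2, C8 and C9 carry one hydrogen each, and S7 has no substituent, only its two ring neighbours, C2 and C3. Neither structure has a formal charge, and the two are isomers, with one molecule on each side of the arrow.

The step drawn here, read from left to right, is a six-electron ring opening of a 2H-thiopyran, in which the bond from sulfur to the saturated ring carbon breaks, to an open-chain thiocarbonyl compound with a cis middle double bond.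

What does the reactant contain? It is a ring of six atoms, which read from sulfur are S7, C3, C8, C9, C4 and C2. The ring holds two carbon-carbon double bonds, C8-C9 and C4-C2, linked through the single bond C9-C4. C3 is the saturated ring carbon.

Which bonds change? S7-C3 breaks, and the ring opens. S7-C2 rises to a double bond. C3-C8 rises to a double bond, and C9-C4 rises to a double bond. C8-C9 drops to a single bond, and C4-C2 drops to a single bond.

What is new in the product? It is an open chain with a terminal sulfur: S7 now bears C2 alone. At the other end of the chain, C3 now has three neighbours, its two methyl groups and C8. The aryl group now stands on a carbon of the middle double bond.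

One level throughout, B3LYP-D3(BJ)/def2-SVP, geometries and harmonic frequencies included; 298.15 K, an ideal gas at 1 atm; in this class one molecule passes through the saddle point; each barrier is taken from the reactant at its lowest located minimum.

To reach a free energy of activation the electronic barrier is corrected for zero-point energy, for thermal enthalpy and, through minus the temperature times its change, for entropy.

The electronic barrier of this step, 23.8 kcal/mol, becomes 22.1 kcal/mol in free energy: the correction amounts to -1.7 kcal/mol.

One molecule keeps its translation and nearly all its rotation: the entropy term alone comes to -0.3 kcal/mol.

53 steps counted for the class: a median correction of -1.6 kcal/mol, four in five between -2.2 kcal/mol and -1.4 kcal/mol; this step's correction lies inside that range.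

The rule to carry over: electronic barrier less 1.6 kcal/mol gives the barrier in free energy, within 0.6 kcal/mol for at least four in five counted steps.

23.8 kcal/mol less 1.6 kcal/mol leaves 22.2 kcal/mol; computed: 22.1 kcal/mol; the gap, 0.1 kcal/mol, lies inside the margin. With the geometries unchanged, a better level, ωB97M-V/def2-TZVP, gives this step an electronic barrier of 31.9 kcal/mol.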